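Look at the drawing before any number: `C[C:2]1=[N+:6]([O-:4])CCC1.C[C:7](C(F)(F)F)=[CH2:1]>>C[C@:2]12CCC[N:6]1[O:4][CH2:1][C@@:7]2(C)C(F)(F)F`. What sits on the reacting atoms? C2 carries a methyl group and stands in a double bond to the positive nitrogen N6, and N6 carries the oxygen O4. On the alkene, C1 is a bare methylene end, while C7 carries a methyl group and the group we change. In the drawing that group is trifluoromethyl; in the other member the alkene is `[CH2:1]=[C:7](C)OC`, with methoxy on C7. Both members form the same two bonds, C2-C7 and O4-C1. So you change a group directly on an atom that takes up a new bond, and nothing else.

What would you expect from the structures alone? The forecaster reasoned that the comparison would come down to what each group would do electronically at C7. It expected the trifluoromethyl alkene to be electron-poor, with a methylene end well matched to the nucleophilic O4. The forecaster argued that methoxy would turn that methylene end nucleophilic and would set the polarity of the alkene against the bonds to be made. The forecaster concluded that the trifluoromethyl member should have the lower barrier, and it guessed a size for the gap.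

Before you see energies, one convention: unless the sentence names something else, read every energy as electronic energy at ωB97M-V/def2-TZVP on geometries from B3LYP-D3(BJ)/def2-SVP in the gas phase and every barrier as measured from the separated molecules. Now the order of the two members: the blind forecast that the trifluoromethyl member would have the lower barrier holds: the barrier in electronic energy above the separated molecules at ωB97M-V/def2-TZVP//B3LYP-D3(BJ)/def2-SVP in the gas phase for the trifluoromethyl member, 14.7 kcal/mol, is lower than that for the methoxy member, 23.8 kcal/mol. The blind forecast of 3.0 kcal/mol for the gap by which the trifluoromethyl member would lie below the other, both barriers taken in electronic energy above the separated molecules at ωB97M-V/def2-TZVP//B3LYP-D3(BJ)/def2-SVP in the gas phase, came out 6.1 kcal/mol too small. From one member to the other, the barrier in electronic energy above the separated molecules at ωB97M-V/def2-TZVP//B3LYP-D3(BJ)/def2-SVP in the gas phase of the trifluoromethyl member lies 9.1 kcal/mol below that of the methoxy member. For comparison, the barrier in electronic energy above the separated molecules at B3LYP-D3(BJ)/def2-SVP in the gas phase for the trifluoromethyl member, 9.2 kcal/mol, is lower than that for the methoxy member, 18.3 kcal/mol.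

What do the two transition states look like? The bond orders are of Wiberg's kind, in the IAO basis and the charges are IAO charges, at B3LYP-D3(BJ)/def2-SVP. Start at C7, the atom that carries the changed group: the charge on C7 at the transition state of the trifluoromethyl member, -0.15 e, is more negative than that at the transition state of the methoxy member, 0.12 e. How evenly do the two forming bonds change? The synchronicity at the transition state of the trifluoromethyl member, 0.84, is smaller than that at the transition state of the methoxy member, 0.99. Bond by bond, O4-C1 and C2-C7 are about equally far along at the transition state of the methoxy member. What about C2? The two members are about the same in the mean share of their change in bond order that the two forming bonds have made and the charge on C2, all at the transition state. At the oxygen end of the dipole, the charge on O4 at the transition state of the trifluoromethyl member, -0.38 e, is more positive than that at the transition state of the methoxy member, -0.41 e. And the position on the path? The transition state is central in both members. Where does each step end? The reaction energy in electronic energy between the separate, relaxed molecules of the two sides at ωB97M-V/def2-TZVP//B3LYP-D3(BJ)/def2-SVP in the gas phase for the trifluoromethyl member, -25.4 kcal/mol, is lower than that for the methoxy member, -20.3 kcal/mol.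

Back at the transition state, turn to the methylene end C1: the charge on C1 at the transition state of the methoxy member, -0.24 e, is more negative than that at the transition state of the trifluoromethyl member, -0.16 e. Does the charge on C1 go along with the barrier? In this pair the lower barrier in electronic energy above the separated molecules at ωB97M-V/def2-TZVP//B3LYP-D3(BJ)/def2-SVP in the gas phase goes with the less negative charge on C1 at the transition state.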